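The bonds to account for in `F/[CH:5]=[CH:3]/[CH:7]=[CH2:4].C[C:1](C)=[CH:8]C(=O)C(F)(F)F>>C[C:1]1(C)[CH2:4][CH:7]=[CH:3][C@H:5](F)[C@@H:8]1C(=O)C(F)(F)F` are C4-C1 and C5-C8, which form, and no bond breaks outright. Each of C1-C8, C4-C7 and C3-C5 drops to a single bond, and C7-C3 rises to a double bond. The step drawn here, read from left to right, is a Diels-Alder reaction. Partner A is `[CH2:4]=[CH:7]/[CH:3]=[CH:5]/F`, which bears C3, C4, C5 and C7, and partner B is `C[C:1](C)=[CH:8]C(=O)C(F)(F)F`, which bears C1 and C8. Fluorine stands on C5, and C4 is a methylene end. In partner B, C1 carries two methyl groups and C8 carries the trifluoroacetyl group. C4-C1 therefore joins the methylene end to the carbon with the two methyl groups, while C5-C8 joins the fluorine-bearing carbon to the carbon with the trifluoroacetyl group. Three questions are open. Which partner gives electrons to the other? How far has each new bond come at the transition state? How high is the climb?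

The frontier orbitals of the separate molecules pair up in two ways, and the gap from the HOMO of partner A to the LUMO of partner B at B3LYP-D3(BJ)/def2-SVP, 4.3 eV, is smaller than the gap from the HOMO of partner B to the LUMO of partner A at B3LYP-D3(BJ)/def2-SVP, 6.5 eV. Charge flow comes next. Bond orders are Wiberg bond orders in the IAO basis and charges are IAO charges, at B3LYP-D3(BJ)/def2-SVP. Partner A has given up 0.20 e of charge at the transition state, and partner B has taken up 0.20 e of charge at the transition state.

At the transition state the reacting atoms form a ring of six atoms, in the endo arrangement. Which of the two new bonds has come further? The optimised structure has C4-C1 at 1.99 Å and C5-C8 at 2.72 Å at the transition state. Against these stand a C4-C1 distance of 1.54 Å at the product end of the path and a C5-C8 distance of 1.54 Å. The bond orders give a second measure: the bond order of C4-C1 at the transition state, 0.52, is larger than that of C5-C8, 0.16. In terms of progress, C4-C1 has covered 53% of the way to its product bond order at the transition state, and C5-C8 has covered 16% of the way to its product bond order. Along the path C5-C8 lags behind C4-C1, and the path runs in two stages through a single transition state, with no minimum between them. Where between reactant and product does this point lie? The two forming bonds have made 35% of their change in bond order on average at the transition state, and this is an early transition state.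

Now the energies. The setting, unless another is named: electronic energy, ωB97M-V/def2-TZVP//B3LYP-D3(BJ)/def2-SVP, the gas phase, with a barrier measured from the separated molecules. The calculation gives a barrier that comes to 19.7 kcal/mol in electronic energy above the separated molecules at ωB97M-V/def2-TZVP//B3LYP-D3(BJ)/def2-SVP in the gas phase. Where does the step end? The ring closure comes out with a -41.1 kcal/mol reaction energy in electronic energy between the separate, relaxed molecules of the two sides at ωB97M-V/def2-TZVP//B3LYP-D3(BJ)/def2-SVP in the gas phase.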